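I start from the bonds in `C[C:3](=O)[O:2][N-:8][C:5](=[O:6])[C:7]1(c2ccccc2F)CC1>>C[C:3](=O)[O-:2].Fc1ccccc1[C:7]1([N:8]=[C:5]=[O:6])CC1`: C7-N8 has to form, C7-C5 has to break, and N8-O2 has to break. The step drawn here, read from left to right, is a Lossen rearrangement of an O-acyl hydroxamate anion to an isocyanate and a carboxylate ion. In the reactant the negative charge stands on N8. C7 carries a fluorophenyl group and belongs to a carbon ring. That ring is three-membered, and the isocyanate keeps it. C5-N8 rises to a double bond, and C5 ends up bonded to N8 and O6 alone. O2 leaves with C3 as the carboxylate ion. So much for the structures. Now the open questions. How high is the saddle point above the reactant? Does one number answer that, or several? What does each kind of energy make of it, what does each level make of it, and what does the medium do?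

Before any number I settle my terms: energies are given in electronic energy at ωB97M-V/def2-TZVP//B3LYP-D3(BJ)/ma-def2-SVP (with p functions on hydrogen) in a conductor-like polarizable continuum model of water and a barrier is counted from the reactant at its lowest located minimum, unless something else is named; the geometries were optimised in that medium too. I begin with the bare electronic energy, and the calculation finds a barrier that comes to 32.6 kcal/mol above the reactant at its lowest located minimum, in electronic energy at ωB97M-V/def2-TZVP//B3LYP-D3(BJ)/ma-def2-SVP (with p functions on hydrogen) in a conductor-like polarizable continuum model of water. I move on to zero-point energy and reach a barrier that comes to 29.7 kcal/mol above the reactant at its lowest located minimum, in electronic energy with zero-point energy at ωB97M-V/def2-TZVP//B3LYP-D3(BJ)/ma-def2-SVP (with p functions on hydrogen) in a conductor-like polarizable continuum model of water. Enthalpy is my next stop, with a barrier that comes to 30.4 kcal/mol above the reactant at its lowest located minimum, in enthalpy at ωB97M-V/def2-TZVP//B3LYP-D3(BJ)/ma-def2-SVP (with p functions on hydrogen) in a conductor-like polarizable continuum model of water.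

The free energy of activation is the free-energy difference between the saddle point and the reactant, the quantity that enters the rate of the step. I write down a barrier that comes to 27.7 kcal/mol above the reactant at its lowest located minimum, in free energy (harmonic, 1 atm) at ωB97M-V/def2-TZVP//B3LYP-D3(BJ)/ma-def2-SVP (with p functions on hydrogen) in a conductor-like polarizable continuum model of water. Now I treat the low modes and get a barrier that comes to 28.5 kcal/mol above the reactant at its lowest located minimum, in free energy (low modes after Grimme, 1 atm) at ωB97M-V/def2-TZVP//B3LYP-D3(BJ)/ma-def2-SVP (with p functions on hydrogen) in a conductor-like polarizable continuum model of water. The standard state comes next. I note a barrier that comes to 27.7 kcal/mol above the reactant at its lowest located minimum, in free energy (harmonic, 1 M) at ωB97M-V/def2-TZVP//B3LYP-D3(BJ)/ma-def2-SVP (with p functions on hydrogen) in a conductor-like polarizable continuum model of water. With the low modes treated, I note a barrier that comes to 28.5 kcal/mol above the reactant at its lowest located minimum, in free energy (low modes after Grimme, 1 M) at ωB97M-V/def2-TZVP//B3LYP-D3(BJ)/ma-def2-SVP (with p functions on hydrogen) in a conductor-like polarizable continuum model of water.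

Now I keep the structures and change the level. In the calculation, on the geometries optimised at B3LYP-D3(BJ)/ma-def2-SVP (with p functions on hydrogen), the saddle point's and those of the minima on both sides, the barrier in electronic energy above the reactant at its lowest located minimum in a conductor-like polarizable continuum model of water comes to 28.2 kcal/mol at B3LYP-D3(BJ)/ma-def2-SVP (with p functions on hydrogen), 25.8 kcal/mol at B3LYP-D3(BJ)/def2-TZVP, 33.9 kcal/mol at M06-2X/def2-TZVP and 32.6 kcal/mol at ωB97M-V/def2-TZVP.

The medium comes last, and I take it one case at a time. For the first case, going from the gas phase to a conductor-like polarizable continuum model of dichloromethane at B3LYP-D3(BJ)/ma-def2-SVP (with p functions on hydrogen), both on the geometries optimised in a conductor-like polarizable continuum model of water, in electronic energy, lowers the barrier, counted from the reactant at its lowest located minimum, by 4.3 kcal/mol. For the second, going from the gas phase to a conductor-like polarizable continuum model of acetonitrile at B3LYP-D3(BJ)/ma-def2-SVP (with p functions on hydrogen), both on the geometries optimised in a conductor-like polarizable continuum model of water, in electronic energy, lowers the barrier, counted from the reactant at its lowest located minimum, by 4.9 kcal/mol. For the third, going from the gas phase to a conductor-like polarizable continuum model of water at B3LYP-D3(BJ)/ma-def2-SVP (with p functions on hydrogen), both on the geometries optimised in a conductor-like polarizable continuum model of water, in electronic energy, lowers the barrier, counted from the reactant at its lowest located minimum, by 5.0 kcal/mol.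

Where does the step lead? It ends at `CC(=O)[O-]` and `O=C=NC1(c2ccccc2F)CC1`. The path has a reaction energy that comes to -34.2 kcal/mol between the minima at the two ends of the path, in electronic energy at B3LYP-D3(BJ)/ma-def2-SVP (with p functions on hydrogen) in a conductor-like polarizable continuum model of water. The step has a reaction energy that comes to -28.9 kcal/mol between the minima at the two ends of the path, in electronic energy at ωB97M-V/def2-TZVP//B3LYP-D3(BJ)/ma-def2-SVP (with p functions on hydrogen) in a conductor-like polarizable continuum model of water.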